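`FC(F)(F)C(F)(F)[C:8](COC/[CH:4]=[CH:3]/[CH:7]=[CH2:5])=[CH2:2]`

In the open-chain reactant, C8 carries a pentafluoroethyl group and is doubly bonded to C2, a bare methylene end. A tether runs from C8 through a methylene, an oxygen and a second methylene to C4. C4 is one end of the four-carbon chain C4, C3, C7, C5, which has its double bonds at C3-C4 and C5-C7 and ends in the methylene C5. Written with labels on the reacting atoms, the step is `FC(F)(F)C(F)(F)[C:8](COC/[CH:4]=[CH:3]/[CH:7]=[CH2:5])=[CH2:2]>>FC(F)(F)C(F)(F)[C@@:8]12COC[C@H:4]1[CH:3]=[CH:7][CH2:5][CH2:2]2`.

The step drawn here, read from left to right, is an intramolecular Diels-Alder reaction.

Two bonds form, C5-C2 and C4-C8. C7-C3 rises to a double bond, while C3-C4, C5-C7 and C2-C8 each drop to a single bond. The drawn product has a five-membered ring that holds the oxygen, fused to an all-carbon six-membered ring.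

The forecaster reasoned that both new bonds would form through one transition state, in a single stage. It reasoned that the tether would hold C4 near C8, so C4-C8 should change before C5-C2. The forecaster judged that the four-carbon chain would be unactivated. It expected the pentafluoroethyl group at C8 to leave the alkene only weakly activated. The forecaster inferred the height of the barrier from this pairing. The forecaster judged that the transition state would be central.

Now the calculation. What follows is electronic energy at B3LYP-D3(BJ)/def2-SVP in the gas phase wherever nothing else is named, with each barrier counted from the minimum at the reactant end of the path. By bond order is meant the Wiberg bond order in the IAO basis, by charge the IAO charge.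

The atoms to watch are C5 and C2, C4 and C8. In the calculation, at 25% of the stretch of the path in which the bonds change the electronic energy at B3LYP-D3(BJ)/def2-SVP in the gas phase is 12.7 kcal/mol above the minimum at the reactant end of the path, with C5-C2 at 2.59 Å (bond order 0.11), C4-C8 at 2.47 Å (0.10).

Where does the transition state lie? The transition state comes at 50% of the stretch of the path in which the bonds change. The blind forecast that the transition state would be central does not hold: judged by how far the bond changes have come, the transition state is early.

For the height of the transition state the path shows a 17.7 kcal/mol barrier in electronic energy above the minimum at the reactant end of the path at B3LYP-D3(BJ)/def2-SVP in the gas phase. Beside it stands a 22.5 kcal/mol barrier in electronic energy above the minimum at the reactant end of the path at ωB97M-V/def2-TZVP//B3LYP-D3(BJ)/def2-SVP in the gas phase. The blind forecast of 27.0 kcal/mol for the barrier in electronic energy above the minimum at the reactant end of the path at B3LYP-D3(BJ)/def2-SVP in the gas phase lies 9.3 kcal/mol over the calculated value.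

As for the form of the path, the blind forecast that the path would run in one stage holds: the path has a single stage.

Do C5-C2 and C4-C8 change together or one after the other? C5-C2 is half changed at 57% of the stretch of the path in which the bonds change, and C4-C8 is half changed at 61% of that stretch. The blind forecast that C4-C8 would change before C5-C2 along the path stays open: the calculation does not settle it.

On the other side of the transition state the atoms to read are again C5, C2, C4 and C8. At 76% of the stretch of the path in which the bonds change the electronic energy at B3LYP-D3(BJ)/def2-SVP in the gas phase is 4.4 kcal/mol above the minimum at the reactant end of the path, with C5-C2 at 1.90 Å (bond order 0.82), C4-C8 at 1.97 Å (0.69).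

At 76% of that stretch the path is not yet at its end: the energy there lies 34.0 kcal/mol above the minimum at the product end of the path. The calculation gives a reaction energy of -29.6 kcal/mol in electronic energy between the minima at the two ends of the path at B3LYP-D3(BJ)/def2-SVP in the gas phase.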